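Before anything else, the forecaster thought of the two strong carbon-hydrogen bonds that would have to go. Here is the step on the board: `COc1cccc([C:7]2=[CH:9][CH2:8]C[CH2:3]2)c1>>COc1cccc([C:7]2=[CH:3]C[CH:8]=[CH:9]2)c1.[H][H]`. As drawn, from left to right, this step is a loss of dihydrogen from a five-membered ring (a 1,4-elimination across the ring).

Let us read the drawing slowly. The ring has five atoms. C7 carries the methoxyphenyl group and is double-bonded to C9. C8 is joined to C9, C3 is joined to C7, and one methylene carbon links C3 and C8. H3 sits on C3, and H8 sits on C8. So H8-C8 and C3-H3 break, and H8-H3 forms. In the same step C8-C9 and C7-C3 each rise to a double bond, and C9-C7 drops to a single bond.

The forecaster reasoned that those two carbon-hydrogen bonds would be largely broken before H8-H3 gave its energy back. It expected the step to be endothermic. The forecaster also expected conjugation of the aryl group with the new double bond at C7 to take something off the barrier. The forecaster guessed a figure for that barrier.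

The forecaster reasoned that an endothermic step with breaking ahead of making should put the transition state beyond the midpoint. In such a structure C3-H3 would be stretched well past its normal length. H8-H3 would already be short and close to its final length. The forecaster guessed a length for each of those two bonds. The forecaster concluded that the transition state would be late.

Now we turn to the calculation, and we fix our ground rules: barriers are counted from the minimum at the reactant end of the path; unless something else is named they are given in electronic energy, in the gas phase, at ωB97M-V/def2-TZVP//B3LYP-D3(BJ)/def2-SVP. How much does the whole step cost? The two ends of the path give a reaction energy in electronic energy between the minima at the two ends of the path at ωB97M-V/def2-TZVP//B3LYP-D3(BJ)/def2-SVP in the gas phase that comes to 32.0 kcal/mol.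

Between those ends we need a saddle point, and the optimised structure has a single imaginary frequency of 1370i cm-1. The path runs in one stage. How high is the pass? We keep one set of geometries and ask several levels for the height. With the saddle point and the minima on both sides kept as optimised at B3LYP-D3(BJ)/def2-SVP, the barrier in electronic energy above the minimum at the reactant end of the path in the gas phase comes to 61.1 kcal/mol at B3LYP-D3(BJ)/def2-SVP, 63.8 kcal/mol at B3LYP-D3(BJ)/6-31G(d), 65.8 kcal/mol at M06-2X/6-311+G(d,p), 65.6 kcal/mol at M06-2X/def2-TZVP and 64.5 kcal/mol at ωB97M-V/def2-TZVP. The blind forecast of 61.0 kcal/mol for the barrier in electronic energy above the minimum at the reactant end of the path at ωB97M-V/def2-TZVP//B3LYP-D3(BJ)/def2-SVP in the gas phase lies 3.5 kcal/mol under the calculated value.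

Next come the lengths, and we begin with the bond that closes. Here the calculation gives H8-H3 measuring 0.76 Å at the product end of the path and H8-H3 measuring 0.99 Å at the transition state. The forecast of 0.98 Å for H8-H3 is 0.01 Å shorter than the calculated value and counts as a hit.

Now for a bond that breaks. On the C3 side of the ring the optimised geometries have C3-H3 measuring 1.11 Å at the reactant end of the path and C3-H3 measuring 1.56 Å at the transition state. The forecast of 1.50 Å for C3-H3 is 0.06 Å shorter than the calculated value and counts as a hit. We look across the ring to C8, where the starting point is H8-C8 measuring 1.11 Å at the reactant end of the path. Setting the two breaking bonds side by side, H8-C8 at the transition state, 1.59 Å, and C3-H3, 1.56 Å, are about the same.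

For the electrons we need a measure: by bond order is meant the Wiberg bond order in the IAO basis, by charge the IAO charge, at B3LYP-D3(BJ)/def2-SVP. Let us watch one hydrogen and its carbon. The departing H8 carries 0.12 e on H8 at the reactant end of the path and 0.01 e on H8 at the transition state. Its carbon carries -0.24 e on C8 at the reactant end of the path and -0.15 e on C8 at the transition state.

Then we write the bond orders on the board. The three bonds to hydrogen show a bond order of 0.49 for H8-H3, a bond order of 0.38 for H8-C8 and a bond order of 0.40 for C3-H3. Inside the ring we find a bond order of 1.41 for C8-C9, a bond order of 1.34 for C7-C3 and a bond order of 1.43 for C9-C7.

How far has each bond come? H8-H3 has covered 49% of the way to its product bond order. Across the ring, H8-C8 has covered 59% of the way to its product bond order, and C3-H3 has covered 58% of the way to its product bond order. At the transition state, H8-C8 and C3-H3 are about equally far along, and along the path H8-C8 and C3-H3 change together. On average the three forming and breaking bonds stand at 55% of their change in bond order at the transition state. The blind forecast that the transition state would be late does not hold: this is a central transition state.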